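We write the reaction on the board: `c1(-c2ccc(cc2)F)nc2cc(NC[C:2]#[CH:9])ccc2nc1.Fc1ccc(cc1)C[N:1]=[N+:8]=[N-:7]>>[c:2]1([cH:9][n:7][n:8][n:1]1Cc1ccc(cc1)F)CNc1ccc2ncc(nc2c1)-c1ccc(F)cc1`. The forecaster thought that neither partner would be strongly activated. This is a cycloaddition of an azide to a terminal alkyne that gives the 1,5-triazole.

Let us read the labels before we go on. The substrate brings the alkyne and the fluorobenzyl azide brings the azide. C9 is the terminal alkyne carbon, and C2 carries the methylene arm that runs to the amine nitrogen. N1 carries the fluorobenzyl group, N7 is the far terminus of the azide, and N8 sits between them. So C9-N7 forms and C2-N1 forms.

The forecaster was given the drawings, the changing bonds, the method and what was asked, but no number. It reasoned that a saturated methylene group would separate the alkyne from the aromatic amine. It expected the alkyne to behave like a plain alkyl alkyne, with only a weak inductive pull from the nitrogen. The forecaster judged that the benzyl azide would behave like an alkyl azide, with the fluorine too remote to matter. It expected a barrier set largely by the cost of bending both the azide and the alkyne. The forecaster expected stacking of the fluorobenzyl ring on the fused ring system to be partly lost at the open transition state, and that loss should push the barrier up slightly. The forecaster thought that the drawn orientation would bring the two substituents close together at a small cost. It reasoned that the benzyl and methylene groups could turn away. The forecaster expected C9-N7 to be further advanced at the transition state because that bond joins the unhindered terminal pair. It expected C2-N1 to be less advanced because the substituted azide nitrogen should be less ready to bond.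

Now we turn to the calculation and write its terms on the board. The origin of both energies and geometries is a neural network potential named OrbMol v2. The potential mimics ωB97M-V/def2-TZVPD. A small network taught on like steps at the potential's target DFT level corrected both geometries and energies. Gas-phase electronic energy is meant, measured from the partners' complex.

How high is the climb? For our two partners the calculation arrives at an activation barrier of 22.0 kcal/mol. The blind forecast of 24.0 kcal/mol for the barrier turned out 2.0 kcal/mol too high. A single arrangement and conformer of the partners was followed, and a lower one is not ruled out.

Let us note the overall energy of the step as well. This step carries a -70.8 kcal/mol reaction energy, between the minima at either end.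

Next we look at the bonds themselves. The charges and the Wiberg bond orders were taken from GFN2-xTB. The alkyne carbons show a C9-C2 bond order of 2.58 in the transition structure. Along the azide chain we find an N1-N8 bond order of 1.47 and an N8-N7 bond order of 2.07. Between the partners we find a C9-N7 bond order of 0.29 and a C2-N1 bond order of 0.24.

What about charge? The substrate has given up electron density at the saddle point, and the fluorobenzyl azide has taken up electron density at the saddle point.

For scale, we write down the finished ring, with a C9-N7 length of 1.36 Å at the path's product end and C2-N1 measuring 1.36 Å at the path's product end.

Now we draw the saddle point, beginning with the terminal pair. The optimised structure has C9-N7 measuring 2.11 Å in the transition state. The guess of 2.02 Å for C9-N7 lay 0.09 Å too short.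

The pair of substituted atoms goes on the board beside it, with C2-N1 of length 2.16 Å at the saddle. The guess of 2.27 Å for C2-N1 lay 0.11 Å too long.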